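`CCC[C-:1]([C:8](C)=[CH2:7])[N+:5](C)=[CH2:9]>>CCC[C:1]1=[C:8](C)[CH2:7][CH2:9][N:5]1C`

`C[C:8](=[CH2:7])[C-:1](c1cccc([N+](=O)[O-])c1)[N+:5](C)=[CH2:9]>>C[C:8]1=[C:1](c2cccc([N+](=O)[O-])c2)[N:5](C)[CH2:9][CH2:7]1`

Each of the two reactions drawn here, read from left to right, is a 1,5-electrocyclisation of a C-vinyl azomethine ylide.

Both the propyl member and the 3-nitrophenyl member contain the same open chain, running C7, C8, C1, N5, C9. C7 is a methylene end, double-bonded to C8, and C8 carries a methyl group. C1 is drawn as a carbanion centre with a formal negative charge. N5 carries a formal positive charge and a methyl group, and it is double-bonded to C9, the second methylene end. In both reactions the two ends of the chain join: the new bond C9-C7 forms, and no bond is drawn as breaking. C1-C8 rises to a double bond. N5-C9 drops to a single bond, and C8-C7 drops to a single bond. As drawn, no formal charge remains on C1 or N5.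

The one group that is changed stands on C1. In the propyl member it is a straight chain of three carbons. In the 3-nitrophenyl member it is a benzene ring joined to C1 through one ring carbon, with the nitro group meta to that carbon. C1 is an end of C1-C8 and gains no new neighbour. It is one atom removed from each end of the new bond, from C7 through C8 and from C9 through N5.

Each product is a five-membered ring with one nitrogen atom. The ring double bond is C1-C8, C7 and C9 are methylene groups, N5 and C8 each carry a methyl group, and C1 carries the propyl or 3-nitrophenyl group.

The zero of both barriers is the reactant at its lowest located minimum; a gap is called only where it is larger than 1.0 kcal/mol; the level B3LYP-D3(BJ)/def2-SVP and the gas phase apply to every barrier here; the geometries come from B3LYP-D3(BJ)/def2-SVP for both kinds of energy, the harmonic frequencies from the same level; zero-point-corrected means that the zero-point energy of the harmonic vibrations is added to the electronic energy.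

In electronic energy one finds a barrier of 8.8 kcal/mol for the propyl member and of 11.7 kcal/mol for the 3-nitrophenyl member; the gap is 2.9 kcal/mol, and the lower barrier is the propyl member's.

For the propyl member the barrier in the zero-point-corrected energy is 8.6 kcal/mol, for the 3-nitrophenyl member it is 11.7 kcal/mol; the propyl member's is the lower by 3.1 kcal/mol.

Between electronic energy and the zero-point-corrected energy the two barriers move by -0.2 kcal/mol (the propyl member) and 0.0 kcal/mol (the 3-nitrophenyl member): the gap (the 3-nitrophenyl member's barrier less the propyl member's) goes from +2.9 kcal/mol to +3.1 kcal/mol and so moves by 0.2 kcal/mol.

For the 154 pairs counted in this class, which 112 reactions make up, the sizes of the moves have these medians: 0.2 kcal/mol for a barrier, 0.1 kcal/mol for a gap; for eight of ten gaps the move is 0.3 kcal/mol or less; of the 79 pairs with a called gap in electronic energy the order is the same in the zero-point-corrected energy for 78, the other way round for none and too close to call for 1; this pair is one of those counted.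

For a further pair of this class, the estimate of the gap in the zero-point-corrected energy is the gap in electronic energy, to within 0.3 kcal/mol in eight cases of ten; a single barrier is another matter: its median move, 0.2 kcal/mol, is at least twice the gap's, 0.1 kcal/mol; these numbers leave aside how near the harmonic treatment comes to the truth.

This pair's own move of the gap, 0.2 kcal/mol, lies within the 0.3 kcal/mol that covers eight cases of ten; the order of the two holds, with the propyl member the lower in electronic energy as in the zero-point-corrected energy.

How often such an estimate holds was counted on some computed cases of the class; for further cases it may hold less often.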